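`Cl[C:7][CH2:6]c1ccc(Br)cc1`

H6-C7 has to be made and H6-C6 has to be broken, and the drawing of the step carries both labels: `Cl[C:7][CH2:6]c1ccc(Br)cc1>>Cl/[CH:7]=[CH:6]/c1ccc(Br)cc1`. The step drawn here, read from left to right, is a 1,2-shift of hydrogen in a singlet carbene. The left side is one neutral molecule, the carbene `Cl[C:7][CH2:6]c1ccc(Br)cc1`. Its carbene carbon, C7, bears a chlorine atom and no hydrogen, and it has only two bonds as drawn. The carbon next to it, C6, is a methylene group that holds H6 and a second hydrogen, and it carries the para-bromophenyl ring. The right side is also one neutral molecule, the alkene `Cl/[CH:7]=[CH:6]/c1ccc(Br)cc1`, a vinyl chloride built from the same atoms as the carbene. On that side the former H6 sits on C7 through the new bond H6-C7, and the bond H6-C6 is gone. The hydrogen count at C6 goes from two to one, and the count at C7 goes from none to one. C6-C7 is a single bond on the left, and it rises to a double bond on the right. That double bond is drawn trans: the chlorine on C7 and the ring on C6 stand on opposite sides of it. Throughout this class one molecule becomes another; geometries, harmonic frequencies and energies are all computed at B3LYP-D3(BJ)/def2-SVP in the gas phase; for both reaction energies the reactant side's energy is taken off the product side's: a difference between the reactant and the product, each at its lowest located minimum. The correction of this step is +1.7 kcal/mol: its reaction energy is -64.2 kcal/mol in electronic energy and -62.5 kcal/mol with zero-point energy. Every vibration keeps some energy even at absolute zero, its zero-point energy; no molecule is gained or lost here, so the correction reflects stiffer or softer vibrations, not more or fewer of them. Leaving the class aside and counting all 14,077 computed steps in which one molecule becomes another, none larger than 26 non-hydrogen atoms, the corrections centre on a median of 0.0 kcal/mol, with four in five between -0.9 kcal/mol and +1.8 kcal/mol; so a step of no known class is estimated by its electronic reaction energy unchanged, with 1.8 kcal/mol as the margin. In this one class 117 steps are counted: median correction +1.6 kcal/mol, four fifths of them between +0.8 kcal/mol and +2.0 kcal/mol; this step lies inside that range. On a further step of the class the estimate of the reaction energy with zero-point energy is its electronic reaction energy plus 1.6 kcal/mol, give or take 0.8 kcal/mol, as far as that range reaches from the median; it is the correction's spread that the margin measures: how accurate the reaction energy is at this level is another matter. This step by the coarser rule: -64.2 kcal/mol unchanged, against -62.5 kcal/mol from the calculation, a gap of 1.7 kcal/mol, inside that rule's margin of 1.8 kcal/mol. With the class's median instead, -64.2 kcal/mol plus 1.6 kcal/mol makes -62.6 kcal/mol, 0.1 kcal/mol away from the computed -62.5 kcal/mol, inside the class's margin of 0.8 kcal/mol; on this step the class's rule is the closer of the two.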